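`N#CC/[CH:2]=[S+:4]/[O-:6].FC(F)(F)[C:7]#[C:8]C(F)(F)F>>N#CC[C@H:2]1[S:4][O:6][C:8](C(F)(F)F)=[C:7]1C(F)(F)F`

`C/[CH:2]=[S+:4]/[O-:6].FC(F)(F)[C:7]#[C:8]C(F)(F)F>>C[C@@H:2]1[S:4][O:6][C:8](C(F)(F)F)=[C:7]1C(F)(F)F`

One class holds both reactions shown: taken from left to right as drawn, either one is a 1,3-dipolar cycloaddition of a sulfine (a thiocarbonyl oxide) to an alkyne.

The cyanomethyl member carries a cyanomethyl group where the methyl member carries a methyl group, and this is the one change between the two drawings, apart from the arbitrary handedness drawn at C2 in the products. On the left-hand side of each reaction stand two molecules. One is the sulfine, in which C2 bears a hydrogen and the varied group and is double-bonded to S4, and S4 in turn bears O6; S4 has a formal positive charge and O6 a formal negative charge. The other is the alkyne, whose triple bond C7-C8 has a trifluoromethyl group on each carbon. On the right-hand side stands one molecule, a five-membered ring that runs through C2, S4, O6, C8 and C7 and closes back on C2, with no formal charges. Two bonds are new there: C2-C7 forms and O6-C8 forms. C2-S4 drops to a single bond, and C7-C8 drops to a double bond. No bond between labelled atoms is gone outright. The varied group stands on C2, an atom whose bonds change: on the left-hand side on the carbon double-bonded to S4, on the right-hand side on the ring carbon that holds the new bond to C7. In the cyanomethyl member the atom attached to C2 is a methylene carbon, and the cyano group stands one atom further off. In the methyl member the atom attached to C2 is the methyl carbon.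

The four numbers rest on the structures optimised at B3LYP-D3(BJ)/def2-SVP, on which the harmonic frequencies are computed at the same level; lower means further towards the negative; at 1.0 kcal/mol or less apart, two reaction energies are too close to call; only the kind of energy changes; level and medium stay B3LYP-D3(BJ)/def2-SVP and the gas phase; a reaction energy is, for both members, the difference between the separate, relaxed molecules of the two sides, left-hand side subtracted from right-hand side; the conditions behind a free energy are an ideal gas at 1 atm for each molecule, and 298.15 K; a product that is one molecule has less free motion than the two reactants had, and only the free energy counts that loss of entropy. The cyanomethyl member's reaction energy in electronic energy amounts to -74.3 kcal/mol, the methyl member's to -71.8 kcal/mol; the two differ by 2.5 kcal/mol, with the cyanomethyl member the lower. The reaction energies in free energy are -56.3 kcal/mol (the cyanomethyl member) and -54.0 kcal/mol (the methyl member); the cyanomethyl member's reaction energy is the lower of the two, by 2.3 kcal/mol. Run the methyl member's reaction forwards and the cyanomethyl member's backwards, on paper: the energy of that exchange is the methyl member's reaction energy less the cyanomethyl member's. As the kind of energy changes, the cyanomethyl member's reaction energy shifts by +18.0 kcal/mol, the methyl member's by +17.8 kcal/mol: the difference goes from +2.5 kcal/mol to +2.3 kcal/mol, a change of 0.2 kcal/mol. The count for this class covers 566 pairs built from 461 reactions: a pair's difference changes by a median of 0.6 kcal/mol, against 17.2 kcal/mol for a reaction energy alone, both as sizes; in eight pairs out of ten the change is 1.0 kcal/mol or less; ranking is possible in electronic energy for 435 pairs: in free energy the ranking comes out the same in 403, opposite in none, too close to call in 32; this pair was itself counted. Given a further pair from this class, the difference in electronic energy is kept as the estimate in free energy, with 1.0 kcal/mol either way covering eight cases out of ten; the ranking is kept in 403 of 435 ranked pairs; for a single reaction energy the median shift is 17.2 kcal/mol, two times the difference's 0.6 kcal/mol or more; the 1.0 kcal/mol reflects how the differences scatter, not how accurate the harmonic treatment is. This pair: a change of 0.2 kcal/mol in the difference, within the 1.0 kcal/mol that covers eight pairs in ten; and the cyanomethyl member keeps the lower reaction energy from electronic energy to free energy.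

How often such an estimate holds was counted on some computed cases of the class; for further cases it may hold less often.

The def2-SVP basis is too small for the bonds of oxidised sulfur. With the geometries unchanged, a better level, ωB97M-V/def2-TZVP, gives electronic reaction energies of -61.6 kcal/mol for the cyanomethyl member and -59.5 kcal/mol for the methyl member.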